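Question: for the exo cycloaddition of `[CH2:4]=[CH:3][C:9](=[CH2:5])Cl` to `C/[CH:6]=[CH:2]/C#N`, state which bonds change and what barrier each of the three levels of theory assigns to the saddle point.

Answer. The bonds change within a ring of six reacting atoms at the saddle point: C4, C3, C9 and C5 of the chlorinated diene `Cl[C:9]([CH:3]=[CH2:4])=[CH2:5]`, and C2 and C6 of the nitrile `C/[CH:6]=[CH:2]/C#N`. C9 carries the chlorine, C2 the cyano group and C6 the methyl group. Two bonds form. C4-C6 forms between the unsubstituted methylene end of the diene and the methyl-bearing carbon. C5-C2 forms between the other methylene end and the cyano-bearing carbon. Inside the diene, C4-C3 drops to a single bond and C9-C5 drops to a single bond, while C3-C9 rises to a double bond. In the nitrile partner, C6-C2 drops to a single bond. The product is the cyclohexene `C[C@@H:6]1[CH2:4][CH:3]=[C:9](Cl)[CH2:5][C@H:2]1C#N`, with the chlorine on its remaining double bond.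

The saddle point and the minima on both sides were optimised at B3LYP-D3(BJ)/def2-SVP in the gas phase; every other level is a single point on those structures. How high is the barrier at each level? What energy does the reaction release at each? By how much does each of the other two levels differ from the geometry's own?

A convention comes before any energy: what follows is electronic energy at B3LYP-D3(BJ)/def2-SVP in the gas phase wherever nothing else is named, with each barrier counted from the separated molecules.

As for the height of the saddle point, the barrier in electronic energy above the separated molecules in the gas phase, always with the saddle point and the minima on both sides as optimised at B3LYP-D3(BJ)/def2-SVP, comes to 15.0 kcal/mol at B3LYP-D3(BJ)/def2-SVP, 18.1 kcal/mol at B3LYP-D3(BJ)/def2-TZVP and 20.0 kcal/mol at M06-2X/def2-TZVP.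

The reaction energies form a separate matter. At the geometry's own level the calculation gives a reaction energy of -44.2 kcal/mol in electronic energy between the separate, relaxed molecules of the two sides at B3LYP-D3(BJ)/def2-SVP in the gas phase. With the same structures, the second level yields a reaction energy of -37.5 kcal/mol in electronic energy between the separate, relaxed molecules of the two sides at B3LYP-D3(BJ)/def2-TZVP//B3LYP-D3(BJ)/def2-SVP in the gas phase. The third level returns a reaction energy of -44.5 kcal/mol in electronic energy between the separate, relaxed molecules of the two sides at M06-2X/def2-TZVP//B3LYP-D3(BJ)/def2-SVP in the gas phase.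

Now the shifts of the barrier, in the same order of levels. Set against B3LYP-D3(BJ)/def2-SVP, B3LYP-D3(BJ)/def2-TZVP//B3LYP-D3(BJ)/def2-SVP raises the barrier, counted from the separated molecules, by 3.1 kcal/mol, both in electronic energy in the gas phase. Set against B3LYP-D3(BJ)/def2-SVP, M06-2X/def2-TZVP//B3LYP-D3(BJ)/def2-SVP raises the barrier, counted from the separated molecules, by 5.1 kcal/mol, both in electronic energy in the gas phase.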